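The groups are the place to begin, in the step as drawn: `O=C[C:5]([CH:1]=[CH2:2])=[CH2:3].Fc1cccc(C[CH:7]=[O:6])c1>>O=C[C:5]1=[CH:1][CH2:2][O:6][C@H:7](Cc2cccc(F)c2)[CH2:3]1`. A formyl group sits on C5, the inner carbon that links C1 and C3. C3 is a methylene end joined to C5, and C2 is a methylene end joined to C1, which bears only hydrogen. C7 carries O6, a hydrogen and a methylene linked to a fluorinated benzene ring.

As drawn, from left to right, this step is a hetero-Diels-Alder reaction of a diene with a heterodienophile.

Which bonds have to change? C3-C7 forms and C2-O6 forms. C7-O6 drops to a single bond, C3-C5 drops to a single bond, C1-C2 drops to a single bond, and C5-C1 rises to a double bond. The transition state in the calculation is exo, with the reacting atoms in a ring of six.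

What height could be anticipated from the structures alone? The forecaster reasoned that the aldehyde would be a poor partner, with a strong, polar carbon-oxygen double bond and a mediocre orbital match. With no acid present, the aldehyde would get no activation. The formyl group on C5 should lower the diene's orbitals, and that should hurt the pairing with an unactivated aldehyde. The forecaster judged that the benzyl group would add no electronic help. The forecaster concluded that the climb would be somewhat above that of an alkene partner. For the energy balance, the forecaster reasoned that two pi bonds would give way to two single bonds, and it expected a clear release of energy. It expected less release than in an all-carbon case because the carbon-oxygen pi bond should be harder to give up.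

Before any number, what exactly is being counted? Energies are given in electronic energy at ωB97M-V/def2-TZVP//B3LYP-D3(BJ)/def2-SVP in the gas phase and a barrier is counted from the separated molecules, unless something else is named. On that footing the saddle point stands at a barrier that comes to 23.7 kcal/mol above the separated molecules, in electronic energy at ωB97M-V/def2-TZVP//B3LYP-D3(BJ)/def2-SVP in the gas phase. As for the height of the climb, the blind forecast of 26.0 kcal/mol for the barrier in electronic energy above the separated molecules at ωB97M-V/def2-TZVP//B3LYP-D3(BJ)/def2-SVP in the gas phase lies 2.3 kcal/mol over the calculated value.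

Is a bare electronic energy what the molecules have to climb? Zero-point energy is the vibrational energy that a molecule keeps even in its lowest state, and a bare electronic energy leaves it out. With it included, the calculation arrives at a barrier that comes to 25.6 kcal/mol above the separated molecules, in electronic energy with zero-point energy at ωB97M-V/def2-TZVP//B3LYP-D3(BJ)/def2-SVP in the gas phase. Enthalpy brings a barrier that comes to 24.6 kcal/mol above the separated molecules, in enthalpy at ωB97M-V/def2-TZVP//B3LYP-D3(BJ)/def2-SVP in the gas phase. What about free energy? The harmonic treatment yields a barrier that comes to 39.8 kcal/mol above the separated molecules, in free energy (harmonic, 1 atm) at ωB97M-V/def2-TZVP//B3LYP-D3(BJ)/def2-SVP in the gas phase. The low modes are a further choice, and their treatment delivers a barrier that comes to 40.3 kcal/mol above the separated molecules, in free energy (low modes after Grimme, 1 atm) at ωB97M-V/def2-TZVP//B3LYP-D3(BJ)/def2-SVP in the gas phase. The standard state is one more choice, and here stands a barrier that comes to 37.9 kcal/mol above the separated molecules, in free energy (harmonic, 1 M) at ωB97M-V/def2-TZVP//B3LYP-D3(BJ)/def2-SVP in the gas phase. With the low modes treated as before, the figure is a barrier that comes to 38.4 kcal/mol above the separated molecules, in free energy (low modes after Grimme, 1 M) at ωB97M-V/def2-TZVP//B3LYP-D3(BJ)/def2-SVP in the gas phase.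

How much rests on the choice of method? The barrier in electronic energy above the separated molecules in the gas phase, always with the saddle point and the minima on both sides as optimised at B3LYP-D3(BJ)/def2-SVP, comes to 17.2 kcal/mol at B3LYP-D3(BJ)/def2-SVP, 16.3 kcal/mol at B3LYP-D3(BJ)/6-31G(d), 23.7 kcal/mol at M06-2X/def2-TZVP, 15.4 kcal/mol at PBE0-D3(BJ)/def2-SVP and 23.7 kcal/mol at ωB97M-V/def2-TZVP. Seen from the level behind the geometries, in electronic energy in the gas phase, the change from B3LYP-D3(BJ)/def2-SVP to M06-2X/def2-TZVP//B3LYP-D3(BJ)/def2-SVP raises the barrier, counted from the separated molecules, by 6.5 kcal/mol. In electronic energy in the gas phase, the change from B3LYP-D3(BJ)/def2-SVP to PBE0-D3(BJ)/def2-SVP//B3LYP-D3(BJ)/def2-SVP lowers the barrier, counted from the separated molecules, by 1.8 kcal/mol. In electronic energy in the gas phase, the change from B3LYP-D3(BJ)/def2-SVP to B3LYP-D3(BJ)/6-31G(d)//B3LYP-D3(BJ)/def2-SVP moves the barrier, counted from the separated molecules, by 0.9 kcal/mol: the two values count as about the same.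

And where does the step lead? The step shows a reaction energy of -24.3 kcal/mol between the minima at the two ends of the path, in electronic energy at B3LYP-D3(BJ)/def2-SVP in the gas phase. The path shows a reaction energy of -26.6 kcal/mol between the minima at the two ends of the path, in electronic energy at ωB97M-V/def2-TZVP//B3LYP-D3(BJ)/def2-SVP in the gas phase. The two sides show a reaction energy of -33.0 kcal/mol between the separate, relaxed molecules of the two sides, in electronic energy at ωB97M-V/def2-TZVP//B3LYP-D3(BJ)/def2-SVP in the gas phase. The blind forecast of -21.0 kcal/mol for the reaction energy in electronic energy between the separate, relaxed molecules of the two sides at ωB97M-V/def2-TZVP//B3LYP-D3(BJ)/def2-SVP in the gas phase lies 12.0 kcal/mol over the calculated value.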